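Notes on this step, starting with what sits at the reacting atoms in the drawing: `C1CC([C:5]([CH:4]=[C:7]=[O:6])=[O:2])C1.C[C:10](C(F)(F)F)=[O:1]>>C[C@:10]1(C(F)(F)F)[O:2][C:5](C2CCC2)=[CH:4][C:7](=[O:6])[O:1]1`. As drawn, from left to right, this step is a [4+2] cycloaddition of an alpha-oxoketene with a carbonyl compound to a 1,3-dioxin-4-one.

One partner, `[O:6]=[C:7]=[CH:4][C:5](=[O:2])C1CCC1`, is the alpha-oxoketene. Its reacting chain runs O6, C7, C4, C5, O2. C7 is the ketene carbon, doubly bonded to both O6 and C4. C4 carries one hydrogen and links the ketene end to the ketone carbon C5. C5 holds O2 as its carbonyl oxygen and also carries a cyclobutane ring. The other partner, `C[C:10](=[O:1])C(F)(F)F`, is the carbonyl compound, a ketone: C10 is its carbonyl carbon, doubly bonded to O1, and it bears a methyl group and a trifluoromethyl group.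

The product, `C[C@@:10]1(C(F)(F)F)[O:1][C:7](=[O:6])[CH:4]=[C:5](C2CCC2)[O:2]1`, is a single molecule with a six-membered ring made of O1, C7, C4, C5, O2 and C10. Two bonds form: O2-C10 and C7-O1. None of the atom pairs of the drawing comes apart. C10-O1 drops to a single bond. O2-C5 drops to a single bond. C5-C4 rises to a double bond. C4-C7 drops to a single bond. In the new ring, C10 stands between the two oxygens O1 and O2, with the methyl and trifluoromethyl groups as its other two substituents. That makes four different groups on C10, and the product is drawn with one defined configuration there. C7 stands between C4 and O1, with O6 as its carbonyl oxygen.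

One set of geometries, optimised at B3LYP-D3(BJ)/def2-SVP, serves both levels; electronic energies in the gas phase are used throughout; reaction energies are differences between the separate, relaxed molecules of the two sides. From B3LYP-D3(BJ)/def2-SVP to B3LYP-D3(BJ)/def2-TZVP this step's reaction energy goes from -34.2 kcal/mol to -24.2 kcal/mol: a shift of +10.0 kcal/mol. In this class, with 473 steps counted, shifts run from +6.4 kcal/mol to +9.2 kcal/mol in eight cases of ten, with a median of +7.6 kcal/mol; among those counted, this step lies over that span. On a further step of the class, add 7.6 kcal/mol to its reaction energy at B3LYP-D3(BJ)/def2-SVP to estimate the one at B3LYP-D3(BJ)/def2-TZVP, with a margin of 1.6 kcal/mol (how far the span above reaches from its median); what the margin covers is the shift's spread among the counted steps, not the error of either level. Applied to this step, the rule turns -34.2 kcal/mol into -26.6 kcal/mol (plus 7.6 kcal/mol), against -24.2 kcal/mol at B3LYP-D3(BJ)/def2-TZVP, a gap of 2.4 kcal/mol, outside the margin. With the geometries unchanged, a better level, ωB97M-V/def2-TZVP, gives this step a reaction energy of -31.8 kcal/mol.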